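Start with the groups next to the metal, in this iridium hydride paired with a nitroso piperidinone: `C[C@@H]1[C@@H](C(C)(C)C)N(N=O)[C@H](C(C)(C)C)C[C:7]1=[O:5].[IrH+:1]<-1<-2<-3<-45(<-[NH2:4]CC[N:6]5S(c5ccc(cc5)C)(=O)=O)<-[c]5([c-]4(C)[c]1(C)[c]3(C)[c]25C)C>>C[C@@H]1[C@@H](C(C)(C)C)N(N=O)[C@H](C(C)(C)C)C[C@H:7]1[OH:5].[Ir+:1]<-1<-2<-3<-45([NH:4]CC[N:6]5S(=O)(=O)c5ccc(cc5)C)<-[c]5(C)[c]4([c]3([c]2(C)[c-]15C)C)C`

The ligands on Ir1 at the start include pentamethylcyclopentadienyl and a tosylated ethylenediamine. Alongside those ligands, Ir1 carries the hydride H1, the nitrogen N4 carries the proton H4, and the nitrogen N6 carries the sulfonyl group. An ethylene bridge links N4 and N6, and together with Ir1 they complete a chelate ring. Both geometries and energies are those of the neural network potential OrbMol v2. The charges drawn on the metal and on its ring cancel, and the complex is neutral.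

Now the other partner. It is a piperidinone whose ring nitrogen carries a nitroso group. The ring carbons on each side of that nitrogen carry tert-butyl groups, and a methyl group sits on a ring carbon bonded to the carbonyl carbon C7, whose oxygen is O5. The step is the reduction of a carbonyl group by an iridium hydride and the amine bound beside it. As drawn, C7-H1 and O5-H4 form, and Ir1-H1 and N4-H4 break.

The drawing leaves some things open, which I want to settle in order. Do the partners stay apart or sit as a pair? How far has each hydrogen travelled at the top of the barrier? Does the hydride go alone, or does the proton go with it? What happens to O5-C7 and to the chelate ring along the way? And what does the whole step cost?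

The two drawn molecules form a single complex at the start and at the end. Ir1-H1 is 1.60 Å in the starting form and 1.89 Å at the top of the barrier. N4-H4 goes from 1.02 Å in the starting form to 1.14 Å at the top of the barrier. C7-H1 is 1.23 Å at the top of the barrier and 1.09 Å in the final form, and O5-H4 is 0.98 Å in the final form. At the transition state the hydride lies nearer to carbon than to the metal but still bridges both, and the proton is on the move. The saddle-point length of O5-H4 is left out, as the method fixes it less well. The angle Ir1-H1-C7 is 152° at the top of the barrier, and at the top of the barrier the angle N4-H4-O5 comes to 164°. O5-C7 goes from 1.21 Å in the starting form to 1.32 Å at the top of the barrier and to 1.41 Å in the final form. For the chelate nitrogens, the track reads as follows: in the starting form Ir1-N4 is 2.15 Å, at the top of the barrier 2.09 Å, in the final form 1.99 Å. Ir1-N6 passes from 2.12 Å in the starting form to 2.09 Å at the top of the barrier and to 2.01 Å in the final form.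

On to the energies. OrbMol v2 was fitted to ωB97M-V/def2-TZVPD, and a small network taught at this level on like steps corrected the electronic energies. Electronic energies contain no zero-point energy, and a hydrogen moves in this step. Counting starts at the starting minimum, with gas-phase electronic energy. The step has to cross a barrier that comes to 16.4 kcal/mol. The start is one located arrangement of the partners, in one conformer, which need not be the lowest. The second minimum sits 1.1 kcal/mol above the first, and the profile also gives a barrier of 15.3 kcal/mol for the way back. Just this step of the cycle was calculated.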